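`[C-:9]#[O+:3].[H]/N=[C:7](/C)[N:8](C)C`

Student: How does carbon monoxide get in between C7 and N8 of this amidine, and what does that cost?

Start from the bonds. C9-C7 forms, N8-C9 forms, and N8-C7 breaks. The whole change reads `[C-:9]#[O+:3].[H]/N=[C:7](/C)[N:8](C)C>>[H]/N=[C:7](/C)[C:9](=[O:3])[N:8](C)C`. To fix the names, partner A is `[C-:9]#[O+:3]`, which bears O3 and C9, and partner B is `[H]/N=[C:7](/C)[N:8](C)C`, which bears C7 and N8. C9 is the carbon end of partner A, drawn with a formal negative charge beside a positive O3. C7 carries a methyl group and the imine nitrogen with its hydrogen; N8 carries two methyl groups. In the product C9 sits between C7 and N8 and keeps O3 as a carbonyl oxygen, so one atom has been pushed into a single bond.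

C9 must touch both C7 and N8 while these two are still joined. The three atoms make a three-membered ring at the transition state, with O3 outside it. How tight is that triangle? The optimised saddle point has 1.63 Å for C9-C7 and 1.78 Å for N8-C9 and 1.68 Å for N8-C7 at the transition state. For scale, the amidine begins with an N8-C7 distance of 1.39 Å at the reactant end of the path, and the amide ends with a C9-C7 distance of 1.53 Å at the product end of the path and an N8-C9 distance of 1.37 Å.

Do the two new bonds to C9 come along evenly? One convention is needed here: by bond order is meant the Wiberg bond order in the IAO basis, by charge the IAO charge, at B3LYP-D3(BJ)/def2-SVP. On that measure C9-C7 stands at 77% of its change in bond order at the transition state, while N8-C9 stands at 44% of its change in bond order. The old bond can be asked the same thing, and N8-C7 stands at 45% of its change in bond order. As for the two bonds at C9, at the transition state, C9-C7 is further along than N8-C9. Where along the path does all this lie? In the calculation, the saddle point is central.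

Now the energies, with their convention: barriers are counted from the separated molecules; unless something else is named they are given in electronic energy, in the gas phase, at M06-2X/def2-TZVP//B3LYP-D3(BJ)/def2-SVP. Which molecule pays for being bent into the triangle? Here the electronic distortion energy of partner A at B3LYP-D3(BJ)/def2-SVP in the gas phase, 2.1 kcal/mol, is smaller than that of partner B, 36.0 kcal/mol. What do the two distorted molecules then feel from each other? The computed answer is an electronic interaction energy of 20.5 kcal/mol between the two distorted partners at the transition state at B3LYP-D3(BJ)/def2-SVP in the gas phase.

That leaves your second question, the height of the climb. With the geometry kept and the method changed, the barrier in electronic energy above the separated molecules in the gas phase, always with the saddle point and the minima on both sides as optimised at B3LYP-D3(BJ)/def2-SVP, comes to 58.5 kcal/mol at B3LYP-D3(BJ)/def2-SVP, 68.7 kcal/mol at ωB97M-V/def2-TZVP and 67.8 kcal/mol at M06-2X/def2-TZVP.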